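`CC(=O)[CH:4]=[N+:1]=[N-:2].COC[C:7]#[CH:9]>>COC[C:7]1=[CH:9][C@H:4](C(C)=O)[N:1]=[N:2]1`

`CC(=O)[CH:4]=[N+:1]=[N-:2].CCO[C:7]#[CH:9]>>CCO[C:7]1=[CH:9][C@H:4](C(C)=O)[N:1]=[N:2]1`

Read from left to right, both reactions drawn here are of one class: each is a 1,3-dipolar cycloaddition of a diazo compound to an alkyne.

Common to the methoxymethyl member and the ethoxy member is the diazo partner, `CC(=O)[CH:4]=[N+:1]=[N-:2]`. In it, C4 carries one hydrogen and an acetyl group and is doubly bonded to N1, which is doubly bonded in turn to the terminal N2; N1 bears the formal positive charge and N2 the formal negative charge. Common too is the alkyne unit, in which C9 carries a hydrogen and is triply bonded to C7. In each reaction two new bonds form, C4-C9 and N2-C7, and no pair of bonded atoms is parted. C4-N1 drops to a single bond, and C9-C7 is a double bond in the product.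

The one change between the members is the group on C7, an atom that gains a bond. In the methoxymethyl member, with the alkyne `[CH:9]#[C:7]COC`, this group is joined to C7 through its methylene carbon. In the ethoxy member, with the alkyne `[CH:9]#[C:7]OCC`, an oxygen atom is bonded directly to C7. The products, `COC[C:7]1=[CH:9][C@H:4](C(C)=O)[N:1]=[N:2]1` and `CCO[C:7]1=[CH:9][C@H:4](C(C)=O)[N:1]=[N:2]1`, each contain a five-membered ring of three carbons and two nitrogens, in the sequence C4, C9, C7, N2, N1.

Two barriers that lie 1.0 kcal/mol or less apart count as too close to call; both members' barriers are counted from the separated molecules; one set of geometries, from B3LYP-D3(BJ)/def2-SVP, serves both levels; the numbers compared are electronic energies in the gas phase.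

For the methoxymethyl member the barrier at M06-2X/def2-TZVP is 18.4 kcal/mol, for the ethoxy member it is 20.0 kcal/mol; between the two lies a gap of 1.6 kcal/mol, the methoxymethyl member being the lower.

At ωB97M-V/def2-TZVP, the methoxymethyl member has a barrier of 16.6 kcal/mol and the ethoxy member one of 18.0 kcal/mol; the methoxymethyl member's is the lower by 1.4 kcal/mol.

Set against M06-2X/def2-TZVP, ωB97M-V/def2-TZVP moves the methoxymethyl member's barrier by -1.8 kcal/mol and the ethoxy member's by -2.0 kcal/mol; the gap, the ethoxy member's barrier less the methoxymethyl member's, goes from +1.6 kcal/mol to +1.4 kcal/mol: a move of 0.2 kcal/mol.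

With 565 pairs of 490 reactions of this class counted, barriers move by 1.7 kcal/mol in the median, gaps by 0.2 kcal/mol, each taken without its sign; in eight of ten pairs the gap moves by 0.5 kcal/mol at most; of the 436 pairs with a called gap at M06-2X/def2-TZVP the order is the same at ωB97M-V/def2-TZVP for 415, the other way round for none and too close to call for 21; the class's count takes in this pair too.

Turning to a further pair of the class, the gap at ωB97M-V/def2-TZVP is usually found within 0.5 kcal/mol of the gap at M06-2X/def2-TZVP; a barrier by itself moves by 1.7 kcal/mol in the median, at least twice as far as a gap (0.2 kcal/mol); how true either level is lies outside these numbers.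

Here the gap moves by 0.2 kcal/mol, which is within the allowance of 0.5 kcal/mol; and the order stands: the lower barrier is the methoxymethyl member's at M06-2X/def2-TZVP and at ωB97M-V/def2-TZVP.

How often such an estimate holds was counted on some computed cases of the class; for further cases it may hold less often.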